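Let us put the structures on the board and begin with what the forecaster could see: it has the drawing, the list of bonds that change, the level and the medium, and it has no energy, no distance and no bond order from the calculation. Here is the step as drawn: `Brc1ccc([N:7]2[C:8](c3ccccc3)=[CH:3][C:6](=[O:1])[C:9]2=[O:5])cc1>>Brc1ccc(/[N:7]=[C:8](\c2ccccc2)[CH:3]=[C:6]=[O:1])cc1.[C-:9]#[O+:5]`. The step drawn here, read from left to right, is a loss of carbon monoxide from a pyrrole-2,3-dione to an imidoylketene.

We read the drawing slowly. The reactant holds a five-membered ring with two adjacent carbonyl groups. Going round it, we meet N7, C8, C3, C6 and C9. C6 bears O1, C9 bears O5, C8 bears the phenyl group and N7 bears the bromophenyl group. Two bonds break, N7-C9 and C9-C6, and both belong to C9, which departs with O5 as carbon monoxide. In what stays behind, N7-C8 rises to a double bond, C3-C8 drops to a single bond and C6-C3 rises to a double bond; in what departs, C9-O5 rises to a triple bond.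

Now we ask what somebody would make of this with the structures alone. The forecaster reasoned that bond breaking would pay for the barrier because no new bond would form. It argued that conjugation in the opened chain would repay part of that cost. The forecaster reasoned that C9-C6 would be a weak bond because it would join two carbonyl carbons, and that it would stretch furthest. The forecaster expected N7-C9 to stretch less because delocalization from the nitrogen would stiffen it. It pictured a transition state with the carbon-carbon bond already long and the nitrogen-carbon bond only partly loosened. The forecaster thought the phenyl and bromophenyl groups would give the forming imine and ketene only mild help. It concluded that the transition state should be central.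

With that on the board, we turn to the calculation and take the geometry before anything else. The intact ring has an N7-C9 distance of 1.41 Å at the reactant end of the path and a C9-C6 distance of 1.56 Å. On the nitrogen side the ring opens to an N7-C9 distance of 2.12 Å at the transition state. The forecast of 1.75 Å for N7-C9 is 0.37 Å shorter than the calculated value. On the carbon-carbon side we find a C9-C6 distance of 2.24 Å. The forecast of 2.25 Å for C9-C6 is 0.01 Å longer than the calculated value and counts as a hit. The motion across the saddle point is a single imaginary frequency of 200i cm-1. Of the stretching of the two breaking bonds in the imaginary mode, C9-C6 makes up 67%.

How far have the bonds come? For that question we fix our measures: the bond orders are of Wiberg's kind, in the IAO basis and the charges are IAO charges, at B3LYP-D3(BJ)/def2-SVP. At the departing carbon we compare C9 with a charge of 0.38 e at the reactant end of the path and C9 with a charge of 0.19 e at the transition state. Its carbonyl neighbour in the ring goes with C6 with a charge of 0.30 e at the reactant end of the path and C6 with a charge of 0.44 e at the transition state. Along the opening chain we read a bond order of 1.60 for N7-C8, a bond order of 1.18 for C3-C8 and a bond order of 1.49 for C6-C3. The two carbonyl groups show a bond order of 2.35 for C9-O5 and a bond order of 1.99 for O1-C6. Then we look at the ring bonds themselves. The bond order of N7-C9 at the transition state, 0.28, and that of C9-C6, 0.26, are about the same. N7-C9 has made 75% of its change in bond order at the transition state, and C9-C6 has made 71% of its change in bond order. The two breaking bonds have made 73% of their change in bond order on average. The calculation also assigns the step a synchronicity of 0.97 at the transition state. The blind forecast that the transition state would be central does not hold: this is a late transition state.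

That leaves the energy, and we state our terms before any figure goes up. The level is B3LYP-D3(BJ)/def2-TZVP//B3LYP-D3(BJ)/def2-SVP in the gas phase and the energies are given in electronic energy with zero-point energy, unless something else is named; a barrier is counted from the minimum at the reactant end of the path. The path has a single stage. Between its two ends the calculation places a 21.3 kcal/mol reaction energy in electronic energy with zero-point energy between the minima at the two ends of the path at B3LYP-D3(BJ)/def2-TZVP//B3LYP-D3(BJ)/def2-SVP in the gas phase. The climb to the saddle point comes out as a 32.8 kcal/mol barrier in electronic energy with zero-point energy above the minimum at the reactant end of the path at B3LYP-D3(BJ)/def2-TZVP//B3LYP-D3(BJ)/def2-SVP in the gas phase. The blind forecast of 35.0 kcal/mol for the barrier in electronic energy with zero-point energy above the minimum at the reactant end of the path at B3LYP-D3(BJ)/def2-TZVP//B3LYP-D3(BJ)/def2-SVP in the gas phase lies 2.2 kcal/mol over the calculated value.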